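What sits on the reacting atoms can be read straight off the drawing: `CC(=O)[N-:3]/[N+:2](C)=[N:5]/C.c1cc([C:9]#[CH:6])co1>>CC(=O)[N:3]1[N:2](C)[N:5](C)[C:9](c2ccoc2)=[CH:6]1`. The step drawn here, read from left to right, is a 1,3-dipolar cycloaddition of an azimine to an alkyne.

The azimine `C/[N:5]=[N+:2](\C)[N-:3]C(C)=O` is an open chain of three nitrogens, N3, N2 and N5. N3 carries the formal negative charge and an acetyl group, with the carbonyl carbon bonded directly to N3. N2, the middle atom of the chain, carries the formal positive charge and a methyl group. N5 carries a methyl group of its own and is drawn double-bonded to N2. The two ends of the chain therefore differ as drawn: a negatively charged nitrogen with an acetyl group at one end, a neutral nitrogen with a methyl group at the other.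

The alkyne `[CH:6]#[C:9]c1ccoc1` is a terminal one. C6 carries a hydrogen, and C9 carries a furan ring, attached through a ring carbon that has one further ring carbon between it and the ring oxygen. The furan ring is unchanged on both sides of the arrow.

Two bonds form. N5-C9 joins the methyl-bearing end of the chain to the alkyne carbon that holds the furan ring, and N3-C6 joins the acetyl-bearing end to the alkyne carbon that holds the hydrogen. N5-N2 drops to a single bond, and C9-C6 drops from a triple to a double bond. The product `CC(=O)[N:3]1[CH:6]=[C:9](c2ccoc2)[N:5](C)[N:2]1C` has a new five-membered ring of three nitrogens and two carbons, free of formal charges as drawn, with the double bond between C9 and C6 as the one multiple bond in the ring.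

Geometries from B3LYP-D3(BJ)/def2-SVP; on them electronic energies in the gas phase, barriers from the separated molecules. The barrier of this step: 13.9 kcal/mol at M06-2X/def2-TZVP; 12.4 kcal/mol at ωB97M-V/def2-TZVP; the move, -1.5 kcal/mol. Over 255 steps of the class, computed alike, that change has a median of -0.9 kcal/mol; its middle eight tenths run from -1.7 kcal/mol to -0.2 kcal/mol: this step lies inside that span. What to allow for on a next step of this class computed alike: 0.8 kcal/mol around the barrier at M06-2X/def2-TZVP with the class's median added, as in eight of ten or more of these steps. For this step too the sum came within the allowance: 13.0 kcal/mol, 0.6 kcal/mol from its barrier at ωB97M-V/def2-TZVP.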